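`N#Cc1ccc(COc2ccc3c(c2)[C:1](=[O:6])CCC3)cc1.[RuH:5]<-1<-2<-3<-4<-56(<-[cH]7[c]1(C)[cH]5[cH]4[c]2(C(C)C)[cH]73)<-[NH2:3]CC[N]6S(=O)(C)=O`

On both sides of the step the aromatic ring stays bound to Ru5, the sulfonylated nitrogen stays bound to Ru5, and the carbon bridge between the nitrogens stays in place. The organic partner likewise keeps its fused ring system, its ether oxygen and the benzyl group with a nitrile at its end. The change takes place among the named atoms of the drawing: `N#Cc1ccc(COc2ccc3c(c2)[C:1](=[O:6])CCC3)cc1.[RuH:5]<-1<-2<-3<-4<-56(<-[cH]7[c]1(C)[cH]5[cH]4[c]2(C(C)C)[cH]73)<-[NH2:3]CC[N]6S(=O)(C)=O>>N#Cc1ccc(COc2ccc3c(c2)[C@@H:1]([OH:6])CCC3)cc1.[Ru:5]<-1<-2<-3<-4<-56([NH:3]CC[N]6S(=O)(C)=O)<-[cH]6[cH]5[c]4([cH]1[cH]2[c]63C(C)C)C`. What happens here is the reduction of a carbonyl group by a ruthenium hydride and the amine bound beside it. Read from the left of the drawing, the organic partner is a ketone: C1 carries O6 by a double bond and belongs to a ring fused to a benzene ring, which bears the ether. The ligands on Ru5 at the start include cymene and a mesylated ethylenediamine. H5 sits on Ru5, and N3, an amine nitrogen on the same metal, carries H3 along with a second hydrogen. The other nitrogen of the diamine holds the sulfonyl group and carries no hydrogen. The energies and structures were obtained with OrbMol v2, a neural network potential. In the drawing C1-H5 and O6-H3 form while Ru5-H5 and N3-H3 break. After the step C1 bears the former H5 and a hydroxyl group made of O6 and the former H3, and the drawing gives C1 a defined configuration. Ru5 ends without its hydride, and N3 keeps one hydrogen. This is a single step of the cycle, from a complex taken as already formed. The drawing leaves several matters open. Do H5 and H3 leave together, or does H5 go alone and H3 follow at a later stage? How far has each hydrogen travelled at the transition state? Which part of the ketone meets the ring ligand of Ru5? What does the passage cost in energy, and where does the step end? At the start and at the end the two drawn molecules make up a single complex. No bond lengths are given for the start and the end, as too few were checked. The account of shape begins at the transition state, where the moving atoms are caught between their partners. At the saddle point the hydride lies nearer to carbon than to the metal but still bridges both, and the proton is on the move. For the hydride, C1-H5 stands at 1.24 Å at the saddle point, and Ru5-H5 stands at 1.88 Å in the transition state. For the proton, at the saddle point O6-H3 reads 1.34 Å, and N3-H3 is 1.17 Å at the transition state. Among the heavy atoms, O6-C1 measures 1.33 Å in the transition state, and Ru5-N3 is 2.09 Å in the transition state. The angle Ru5-H5-C1 measures 145° at the transition state, and the angle N3-H3-O6 measures 164° at the transition state. In the arrangement computed, the aromatic ring on C1 faces the ring ligand of Ru5. A stop on the way, at an ion pair in which only the hydride has moved, is not ruled out by this method, and it would mean a second saddle point. OrbMol v2 aims to copy ωB97M-V/def2-TZVPD; a small network trained at this level on similar steps corrected the electronic energies. Zero-point energy is not part of the electronic energies, and a hydrogen moves in this step. Barriers count from the first minimum, in gas-phase electronic energy. The path to the product complex begins with a climb of 17.2 kcal/mol to the saddle point. The barrier counts from a single conformer and arrangement of the partners, and a lower one is not ruled out. The step ends 7.8 kcal/mol above its start, and the profile has a return barrier of 9.4 kcal/mol.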